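`CC(C)[C:5]#[N+:6][CH-:10][C:3](C)=[C:2](C)[CH3:9]>>CC(C)/[CH:5]=[N:6]/[CH:10]=[C:3](/C)[C:2](C)=[CH2:9]`

`C[C:2]([CH3:9])=[C:3](C)[CH-:10][N+:6]#[C:5]C#N>>C[C:2](=[CH2:9])/[C:3](C)=[CH:10]\[N:6]=[CH:5]\C#N`

Taken from left to right as drawn, each of the two reactions is a [1,6] shift of hydrogen from a methyl group, cis to the dipole on the far carbon of the vinyl group, to the nitrile carbon of a C-vinyl nitrile ylide, giving a 2-azatriene.

In the isopropyl member and the cyano member alike, the atoms C9, C2, C3, C10, N6 and C5 form one open chain, with H9 on the chain end C9. Each left-hand side carries a negative formal charge on C10 and a positive formal charge on N6, a double bond between C2 and C3, and a triple bond between the nitrogen and the nitrile carbon C5. Each right-hand side carries no formal charges, and its chain holds three double bonds. Between the two sides, a new bond H9-C5 forms and H9-C9 breaks. C9-C2 rises to a double bond, C3-C10 rises to a double bond, and C2-C3 drops to a single bond. The triple bond at the nitrile carbon appears as a double bond on the right-hand side. The one group that is changed is the substituent on C5: an isopropyl group in the isopropyl member, a cyano group in the cyano member. On both sides it sits directly on C5, an atom whose bonds change. On the left-hand side C5 holds this group and the triple bond; on the right-hand side it holds this group, H9 and the double bond. C9 lies at the other end of the chain from the group.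

Two reaction energies within 1.0 kcal/mol of each other are too close to call; otherwise the more negative one is named as the lower; reactants and products keep their gas-phase structures, and the solvent model is applied to these in a single-point calculation; both reaction energies are defined alike: the difference between the reactant and the product, each at its lowest located minimum, with the left-hand side subtracted; the four reaction energies are electronic energies, computed at B3LYP-D3(BJ)/def2-SVP. In the gas phase the reaction energy of the isopropyl member is -23.3 kcal/mol and that of the cyano member -20.3 kcal/mol; the isopropyl member's reaction energy is the lower of the two, by 3.0 kcal/mol. The isopropyl member has a reaction energy of -22.5 kcal/mol in a conductor-like polarizable continuum model of acetonitrile, the cyano member one of -19.7 kcal/mol; the isopropyl member's reaction energy is the lower of the two, by 2.8 kcal/mol. The difference, the cyano member's reaction energy less the isopropyl member's, is what a formal exchange would cost or give: the cyano member's reaction forwards together with the isopropyl member's backwards. The shifts from the gas phase to the conductor-like model of acetonitrile are +0.8 kcal/mol (the isopropyl member) and +0.6 kcal/mol (the cyano member): the difference goes from +3.0 kcal/mol to +2.8 kcal/mol, a change of 0.2 kcal/mol. For 123 counted pairs from 113 reactions of the class, one reaction energy shifts by 0.3 kcal/mol and a pair's difference by 0.3 kcal/mol (median sizes); in eight pairs out of ten the difference changes by 0.7 kcal/mol at most; 88 pairs can be ranked in the gas phase, and in the conductor-like model of acetonitrile the ranking is unchanged in 78, reversed in none and lost, as too close, in 10; this pair was itself counted for the class. If a pair is a new one of this class, no correction is applied: the difference in the gas phase is taken over in the conductor-like model of acetonitrile, and eight times out of ten that misses by 0.7 kcal/mol or less; in 78 of the 88 ranked pairs the lower member stays the same; for a single reaction energy the median shift, 0.3 kcal/mol, is not above the 0.3 kcal/mol by which a difference changes; what is measured is the change of medium, not the error of the continuum model. This pair's own difference changes by 0.2 kcal/mol between the two settings, within the rule's 0.7 kcal/mol; the isopropyl member stays the lower member, in the gas phase and in the conductor-like model of acetonitrile.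

How often such an estimate holds was counted on some computed cases of the class; for further cases it may hold less often.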